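I start from the drawing: `C[C:2](/[CH:4]=[CH:10]\[CH:9]=[C:6](\F)[CH:11]=[CH2:5])=[CH2:7]>>C/[C:2]1=[CH:4]/[CH:10]=[CH:9]\[C:6](F)=[CH:11]/[CH2:5][CH2:7]1`. I walk along the chain. It runs C7, C2, C4, C10, C9, C6, C11, C5. Both ends are methylene groups, C7 at one end and C5 at the other. C2, right next to C7, carries a methyl group. C11, right next to C5, carries a hydrogen and has no other group. The fluorine sits on C6, one atom further in. C4, C10 and C9 each carry a hydrogen.

Now the bonds. C5-C7 forms. That is the one new bond, and it joins the two methylene ends. The product's ring holds eight carbons. I go round the chain and compare both sides of the drawing. C2-C7 drops to a single bond. C4-C2 rises to a double bond. C10-C4 drops to a single bond. C9-C10 rises to a double bond. C6-C9 drops to a single bond. C11-C6 rises to a double bond. C5-C11 drops to a single bond. The methyl group and the fluorine stay on their atoms.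

The step drawn here, read from left to right, is an 8 pi electrocyclic ring closure of an octatetraene. The barrier is counted from the lowest conformer of the tetraene; the reactant end of the computed path is a coiled form of the chain that lies above that conformer, so the small height over that end is not the barrier of the reaction.

I have three questions now. How high is the barrier? What does the reaction energy come to? How far do these numbers differ from one level to another?

The saddle point and the minima on both sides were optimised at B3LYP-D3(BJ)/def2-SVP. Every other level here is a single point on those geometries. I take the geometries' own level to begin with.

Unless the sentence names something else, read every energy as electronic energy at B3LYP-D3(BJ)/def2-SVP in the gas phase and every barrier as measured from the reactant at its lowest located minimum.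

For the closure, the calculation finds a barrier that comes to 11.1 kcal/mol above the reactant at its lowest located minimum, in electronic energy at B3LYP-D3(BJ)/def2-SVP in the gas phase. The step as a whole carries a -14.4 kcal/mol reaction energy between the reactant and the product, each at its lowest located minimum, in electronic energy at B3LYP-D3(BJ)/def2-SVP in the gas phase.

I change one thing at a time. Next I take B3LYP/def2-SVP. On those geometries I get a barrier that comes to 14.7 kcal/mol above the reactant at its lowest located minimum, in electronic energy at B3LYP/def2-SVP//B3LYP-D3(BJ)/def2-SVP in the gas phase. The step as a whole carries a -11.5 kcal/mol reaction energy between the reactant and the product, each at its lowest located minimum, in electronic energy at B3LYP/def2-SVP//B3LYP-D3(BJ)/def2-SVP in the gas phase. I want the shift as well. Set against B3LYP-D3(BJ)/def2-SVP, B3LYP/def2-SVP//B3LYP-D3(BJ)/def2-SVP raises the barrier, counted from the reactant at its lowest located minimum, by 3.6 kcal/mol; both barriers are in electronic energy in the gas phase.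

One level remains, B3LYP-D3(BJ)/def2-TZVP, and with it the other basis set. On the same geometries I get a barrier that comes to 11.9 kcal/mol above the reactant at its lowest located minimum, in electronic energy at B3LYP-D3(BJ)/def2-TZVP//B3LYP-D3(BJ)/def2-SVP in the gas phase. For the step as a whole I get a -11.8 kcal/mol reaction energy between the reactant and the product, each at its lowest located minimum, in electronic energy at B3LYP-D3(BJ)/def2-TZVP//B3LYP-D3(BJ)/def2-SVP in the gas phase. I close with the shift. Set against B3LYP-D3(BJ)/def2-SVP, B3LYP-D3(BJ)/def2-TZVP//B3LYP-D3(BJ)/def2-SVP moves the barrier, counted from the reactant at its lowest located minimum, by 0.8 kcal/mol: the two values count as about the same; both barriers are in electronic energy in the gas phase.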